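Student: How close can one come to this cycloaddition from the drawn structures alone, and where does such an estimate land beside the calculation?

Begin with what the forecaster could see, and what not. It had the two drawn reactants, the drawn product, the list of bonds that change, and the level and the medium of the calculation. It had no energy, no length and no bond order. The reaction is `N#C[C:8]#[N+:4][O-:2].O=C1C=C(Cl)C(=O)[CH:6]=[CH:3]1>>N#C[C:8]1=[N:4][O:2][C@H:3]2C(=O)C=C(Cl)C(=O)[C@@H:6]12`, and partner A is `N#C[C:8]#[N+:4][O-:2]`, which bears O2, N4 and C8, and partner B is `O=C1[CH:3]=[CH:6]C(=O)C(Cl)=C1`, which bears C3 and C6. Reading the drawings, two new bonds are needed: C8-C6 forms and O2-C3 forms. The ring that closes in the product holds O2, N4, C8, C6 and C3, and it is fused to the six-membered ring that carries the two carbonyl groups and the chlorine. The cyano group stays on C8 throughout.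

Now the reasoning. The forecaster reasoned that the double bond between the two carbonyl groups was short of electrons and would want a partner with electrons to give. It thought that the cyano group drew density out of the other partner as well, so that the orbital match would be only moderate. Against this the forecaster argued that a small, linear molecule should pay a small price for bending, and it expected a low intrinsic barrier for this kind of addition. Weighing both, the forecaster expected a fairly low barrier from the complex of the two molecules. On the lengths, the forecaster pictured the carbon end as made electrophilic by the cyano group and as carrying the bigger orbital coefficient, which is true of the LUMO, but it mistook the oxygen end for the weaker one toward such a double bond: in a nitrile oxide the oxygen is the nucleophilic end, with the bigger HOMO coefficient. On the forecaster's picture, the new carbon-carbon contact should therefore be the tighter of the two at the saddle point, and the carbon-oxygen contact should be the more stretched one. With both contacts still long but one molecule already bent, the forecaster concluded that the transition state would be central.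

Next comes what the optimised saddle point has, taken bond by bond. Its reacting atoms form a ring of five atoms. On the carbon side the structure has a C8-C6 distance of 2.18 Å at the transition state; the forecast of 2.15 Å for C8-C6 is 0.03 Å shorter than the calculated value and counts as a hit. On the oxygen side it has an O2-C3 distance of 2.29 Å. For this second contact, the forecast of 2.35 Å for O2-C3 is 0.06 Å longer than the calculated value and counts as a hit.

The bending can be priced too, and here a convention is needed: barriers are counted from the complex of the two partners; unless something else is named they are given in electronic energy, in the gas phase, at ωB97M-V/def2-TZVP//B3LYP-D3(BJ)/def2-SVP. Splitting the saddle point into its two bent molecules, the electronic distortion energy of partner A at B3LYP-D3(BJ)/def2-SVP in the gas phase, 20.3 kcal/mol, is larger than that of partner B, 4.5 kcal/mol. Set against that cost is an electronic interaction energy of -15.1 kcal/mol between the two distorted partners at the transition state at B3LYP-D3(BJ)/def2-SVP in the gas phase.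

How high is the climb itself? The calculation finds a 16.7 kcal/mol barrier in electronic energy above the complex of the two partners at ωB97M-V/def2-TZVP//B3LYP-D3(BJ)/def2-SVP in the gas phase. The blind forecast of 13.0 kcal/mol for the barrier in electronic energy above the complex of the two partners at ωB97M-V/def2-TZVP//B3LYP-D3(BJ)/def2-SVP in the gas phase lies 3.7 kcal/mol under the calculated value.

What remains is how far the bonds have come at the top. One word on the measure: bond orders are Wiberg bond orders in the IAO basis and charges are IAO charges, at B3LYP-D3(BJ)/def2-SVP. By that measure C8-C6 stands at 32% of its change in bond order at the transition state, and O2-C3 stands at 25% of its change in bond order. On average the two forming bonds stand at 28% of their change in bond order. On the place of the saddle point along the path, the blind forecast that the transition state would be central does not hold: this is an early transition state.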